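`CN/[CH:1]=[CH:4]/[CH2:6][CH2:9][NH2:5]`

Begin with the ring of six reacting atoms at the saddle point of this step, C1, C4, C6, C9, N5 and H5: `CN/[CH:1]=[CH:4]/[CH2:6][CH2:9][NH2:5]>>[NH:5]=[CH2:9].CN[CH2:1][CH:4]=[CH2:6]`. In this step, as in every member of its class, a carbon-hydrogen bond forms, a carbon-carbon bond breaks, a hydrogen-nitrogen bond breaks, a carbon-carbon single bond becomes a double bond, a carbon-nitrogen single bond becomes a double bond and a carbon-carbon double bond becomes a single bond; the members are steps that start from one molecule, all from two public data sets and recomputed here. Membership goes by the changing bonds and by which of them share an atom, not by what else the molecule bears; the largest member has 10 non-hydrogen atoms.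

What is the starting molecule? It is `CN/[CH:1]=[CH:4]/[CH2:6][CH2:9][NH2:5]`, an open chain of four carbons, C1, C4, C6 and C9, with a nitrogen at each end. C1 and C4 carry the double bond, and each bears one hydrogen. C1 also bears the methylamino group, whose nitrogen lies outside the reacting atoms. C6 and C9 are methylene carbons, and C9 bears the primary amino group, with N5 as its nitrogen. H5 is one of the two hydrogens on N5.

Which bonds change? C9-C6 breaks, which cuts the chain in two. N5-H5 breaks, and C1-H5 forms in the same step. C9-N5 rises to a double bond. C6-C4 rises to a double bond. C1-C4 drops to a single bond.

What stands on the product side? Two molecules. One is `[CH2:9]=[NH:5]`, built on C9 and N5, and N5 now bears one hydrogen. The other is `[CH2:6]=[CH:4][CH2:1]NC`: C1 is now a methylene carbon carrying the former H5, and C6 is a terminal methylene carbon of the new double bond to C4.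

The two barriers are taken from the minimum at the reactant end of the path; one level serves throughout, B3LYP-D3(BJ)/def2-SVP in the gas phase, for geometries and harmonic frequencies too; in this class one molecule passes through the saddle point. The zero-point energy is the vibrational energy left at absolute zero; the saddle point's share less the starting point's is added to the electronic barrier. In electronic energy the barrier is 54.9 kcal/mol, with zero-point energy 50.1 kcal/mol: this step's correction comes to -4.8 kcal/mol. -4.6 kcal/mol is the median correction over 44 of the class's steps, and -5.4 kcal/mol to -3.5 kcal/mol holds four in five of them; the step told here lies inside that range. On a further step of the class take 4.6 kcal/mol off the electronic barrier and keep a margin of 1.1 kcal/mol: that held in at least four of five counted steps. What the median correction gives here, 50.3 kcal/mol, misses the computed 50.1 kcal/mol by 0.2 kcal/mol: inside the margin. On the same geometries the more reliable ωB97M-V/def2-TZVP gives this step an electronic barrier of 62.0 kcal/mol.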